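Which groups sit on or next to the reacting atoms in `[CH:9]#[N+:6][NH-:3].CC[C:4](C(=O)OC)=[CH2:2]>>CC[C@@:4]1(C(=O)OC)[CH:9]=[N:6][NH:3][CH2:2]1`? As drawn, from left to right, this step is a 1,3-dipolar cycloaddition of a nitrile imine to an alkene.

In the nitrile imine `[CH:9]#[N+:6][NH-:3]`, C9 carries one hydrogen and is triply bonded to N6. N6 bears the formal positive charge. N3, at the other end of the chain, bears one hydrogen and the formal negative charge. Both ends of this three-atom chain carry hydrogen alone. In the alkene `CC[C:4](C(=O)OC)=[CH2:2]`, C2 is a methylene end with two hydrogens. C4, at the other end of the double bond, carries an ethyl group and a methyl ester group, and the carbonyl carbon of the ester is bonded directly to C4.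

Which atoms of the two molecules become joined? Two bonds form. C9-C4 links the carbon end of the chain to the alkene carbon that holds both groups. N3-C2 links the nitrogen end of the chain to the methylene end.

What becomes of the multiple bonds already drawn? C4-C2 drops to a single bond, and C9-N6 drops to a double bond. The drawn product carries no formal charge on N6 or N3.

What is new in the product `CC[C@@:4]1(C(=O)OC)[CH:9]=[N:6][NH:3][CH2:2]1`? It holds a five-membered ring made of C4, C9, N6, N3 and C2. C9 bears its hydrogen and a double bond to N6, and N3 bears its hydrogen and a bond to C2. C4 now bears four carbon neighbours: the ethyl group, the ester group, C9 and C2.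

Counted from the separated molecules: electronic energies, gas phase, geometries from B3LYP-D3(BJ)/def2-SVP throughout. Between M06-2X/def2-TZVP and ωB97M-V/def2-TZVP this step's barrier moves by -1.4 kcal/mol: from 6.9 kcal/mol to 5.5 kcal/mol. That move has a median of -1.2 kcal/mol in its class (173 steps computed alike) and runs from -1.7 kcal/mol to -0.7 kcal/mol in eight of ten: this step lies inside that span. In eight of ten or more of these steps the class's median, added to the barrier at M06-2X/def2-TZVP, gave the barrier at ωB97M-V/def2-TZVP to within 0.5 kcal/mol: on a next step of the class computed alike allow for that much. On this step itself 6.9 kcal/mol with the median added gives 5.7 kcal/mol, 0.2 kcal/mol from the 5.5 kcal/mol at ωB97M-V/def2-TZVP: within that allowance; without the median added the miss is 1.4 kcal/mol; this step is itself among the 173 steps counted.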